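Two polarized double bonds, and a four-membered ring to close. The forecaster reasoned that such a closure should be polar and uneven between its two new bonds. It thought that the lone pair on the imine nitrogen would attack the carbonyl carbon, and that the oxygen would close onto the imine carbon only once charge had built up on it. The forecaster argued that the amino group on the carbonyl carbon would make that carbon a poorer target, so that the nitrogen-carbon bond would be costly to make. On the energy, the forecaster reasoned that two pi bonds would be spent for two sigma bonds in a small ring, and it expected the product to lie near or above the reactants. The forecaster concluded that the barrier would be high. It expected a late transition state with a compact ring. It guessed that the nitrogen-carbon distance would be close to its final length there, while the carbon-oxygen distance would still be clearly partial.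

Now I go through it myself, from the structures. I name the molecules before anything else: partner A is `N[CH:9]=[O:6]`, which bears O6 and C9, and partner B is `[CH2:4]=[N:2]C`, which bears N2 and C4. The whole step is `C[N:2]=[CH2:4].N[CH:9]=[O:6]>>C[N:2]1[C@@H:9](N)[O:6][CH2:4]1`. N2-C9 forms. C4-O6 forms. C9-O6 drops to a single bond, and C4-N2 drops to a single bond as well. The four reacting atoms make the ring of the transition state, and the same four atoms make the ring of the product `C[N:2]1[CH2:4][O:6][C@@H:9]1N`. The methyl group stays on N2, the amino group stays on C9.

What does the saddle point look like? The calculation gives 2.11 Å for N2-C9 and 1.68 Å for C4-O6 at the transition state. For the ends I note N2-C9 measuring 1.48 Å at the product end of the path and C4-O6 measuring 1.42 Å. I commit to these distances and move on to the electrons.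

A convention is needed here: by bond order is meant the Wiberg bond order in the IAO basis, by charge the IAO charge, at B3LYP-D3(BJ)/def2-SVP. The calculation finds N2-C9 with a bond order of 0.31 at the transition state and C4-O6 with a bond order of 0.57. The two old double bonds come next, with C9-O6 with a bond order of 1.21 and C4-N2 with a bond order of 1.30. In terms of progress, N2-C9 has made 33% of its change in bond order, and C4-O6 has made 59% of its change in bond order. So the guess that the nitrogen would attack first and the oxygen close later does not hold: C4-O6 is ahead. As a mean, on average the two forming bonds stand at 46% of their change in bond order. On the course of the path, along the path the bonds change in one stage.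

Which way does charge go? The calculation says that partner A has given up 0.16 e of charge at the transition state. On the imine nitrogen it gives -0.23 e on N2 at the reactant end of the path and -0.48 e on N2 at the transition state. The orbitals can be asked too: the gap from the HOMO of partner B to the LUMO of partner A at B3LYP-D3(BJ)/def2-SVP, 7.6 eV, is larger than the gap from the HOMO of partner A to the LUMO of partner B at B3LYP-D3(BJ)/def2-SVP, 6.8 eV.

How does the saddle point move? It has a single imaginary frequency of 830i cm-1. Within that mode, C4-O6 makes up 64% of the stretching of the two forming bonds in the imaginary mode.

Now the energies. One more convention: energies are given in electronic energy at ωB97M-V/def2-TZVP//B3LYP-D3(BJ)/def2-SVP in the gas phase, unless something else is named, and a barrier is counted from the complex of the two partners. For the climb, the calculation gives a barrier of 57.3 kcal/mol in electronic energy above the complex of the two partners at ωB97M-V/def2-TZVP//B3LYP-D3(BJ)/def2-SVP in the gas phase. For the whole step it gives a reaction energy of 16.4 kcal/mol in electronic energy between the minima at the two ends of the path at ωB97M-V/def2-TZVP//B3LYP-D3(BJ)/def2-SVP in the gas phase. Do other functionals see this saddle point differently? By the calculation, the same saddle point gives a barrier in electronic energy above the complex of the two partners in the gas phase of 58.9 kcal/mol at B3LYP-D3(BJ)/def2-SVP, 58.0 kcal/mol at M06-2X/def2-TZVP and 57.3 kcal/mol at ωB97M-V/def2-TZVP.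

What does each molecule pay to reach its shape at the saddle point? According to the calculation, the electronic distortion energy of partner A at B3LYP-D3(BJ)/def2-SVP in the gas phase, 14.2 kcal/mol, and that of partner B, 15.2 kcal/mol, are about the same.

That is the computed picture. I take the guesses one at a time. On the height of the climb: the blind forecast of 40.0 kcal/mol for the barrier in electronic energy above the complex of the two partners at ωB97M-V/def2-TZVP//B3LYP-D3(BJ)/def2-SVP in the gas phase came out 17.3 kcal/mol too low. On the place of the saddle point along the path: the blind forecast that the transition state would be late does not hold: this is a central transition state. On the nitrogen-carbon distance: the blind forecast of 1.65 Å for N2-C9 at the transition state came out 0.46 Å too short. On the carbon-oxygen distance: the forecast of 2.05 Å for C4-O6 came out 0.37 Å too long.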